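At the reactant end of the path, before any bond has started to change, two molecules are present, and the reaction runs `CC(=O)[CH:9]=[N+:4]=[N-:7].C[C:6](C=O)=[CH2:1]>>CC(=O)[C@H:9]1[N:4]=[N:7][C@@:6](C)(C=O)[CH2:1]1`.

As drawn, from left to right, this step is a 1,3-dipolar cycloaddition of a diazo compound to an alkene.

What is the diazo compound? It is a chain of three atoms, C9, N4 and N7, joined by double bonds as drawn. N4 stands between the other two and carries the formal positive charge, while N7 stands at the end and carries the formal negative charge. C9 bears one hydrogen and an acetyl group, whose carbonyl carbon is bonded straight to C9.

What is the alkene? Its double bond joins C1 and C6. C1 is a methylene end, with two hydrogens and no other group. C6 bears a methyl group and a formyl group, so both of its remaining positions are taken, and the formyl carbon is bonded straight to C6.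

Which bonds change as drawn? Two bonds form, C9-C1 and N7-C6. Each joins one end of the three-atom chain to one end of the alkene. C9-N4 drops to a single bond, and C1-C6 drops to a single bond. N4-N7 is drawn as a double bond on both sides of the arrow, although its formal charges are gone in the product.

What does the product look like? It is a neutral ring of five atoms. Walking round it from C9, one meets N4, N7, C6 and C1, and C1 is bonded to C9 to complete the circuit. The ring holds one nitrogen-nitrogen double bond, and both nitrogens are free of substituents.

Which groups stand at the new bonds? C9 keeps its hydrogen and its acetyl group and now carries the new bond to C1. C6 keeps its methyl and formyl groups and now carries the new bond to N7, which leaves it with no hydrogen. C1 stays a methylene, now lying in the ring between C9 and C6. Both C9 and C6 are drawn as stereocentres in the product.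

Where do the reacting atoms stand on the path? At the saddle point C9, N4, N7, C6 and C1 form a ring of five atoms.

At B3LYP-D3(BJ)/def2-SVP in the gas phase: electronic energies, counted from the complex of the two partners; a bond's progress is the share made of its change in Wiberg bond order between the path's two ends. The step has a barrier of 14.5 kcal/mol and a reaction energy of -16.2 kcal/mol. At the saddle point C9-C1 measures 2.09 Å (bond order 0.44) and N7-C6 measures 2.41 Å (bond order 0.23). The 657 steps of its class, computed alike, have a median of 34% for how far the two forming bonds have come at the saddle point, and eight of ten lie between 27% and 39%; here it is 34% on the mean: this step lies inside that span. Halved at the median of their reaction energies, -23.3 kcal/mol, these steps show a median of 32% at the saddle points of the more downhill half and of 37% in the other half: in this class the bonds have come less far at the saddle points of the more downhill steps; this step is of the less downhill half. Beside two other classes computed alike, from the most downhill on, each with its median reaction energy and the median of how far the bonds have come at its saddle points: a 1,3-dipolar cycloaddition of a diazo compound to an alkyne, 233 steps: -44.0 kcal/mol, 27%; this step's class, 657 steps: -23.3 kcal/mol, 34%; a four-electron ring opening of a 1-azetine, 284 steps: -6.2 kcal/mol, 46%. On a next step of this step's class allow for 7 points to either side of the class's median: eight of ten or more of its steps lie within that; less far the more downhill that next step is. With the geometries unchanged, a better level, ωB97M-V/def2-TZVP, gives this step a reaction energy of -25.5 kcal/mol. At ωB97M-V/def2-TZVP the median reaction energy for this step's class would be about -31 kcal/mol in place of -23.3 kcal/mol.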